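How high is the barrier for this step, and what does its transition state look like?

Facing `FC(F)[CH2:8][OH:9].COC(=O)C[N:4]=[CH2:2]>>FC(F)[CH:8]=[O:9].COC(=O)C[NH:4][CH3:2]` the forecaster pictured two hydrogens in flight at once, one moving as a hydride and one as a proton. The step drawn here, read from left to right, is an uncatalysed transfer of two hydrogens from an alcohol to an imine. To name the molecules, partner A is `[OH:9][CH2:8]C(F)F`, which bears H9, H8, C8 and O9, and partner B is `[CH2:2]=[N:4]CC(=O)OC`, which bears C2 and N4.

Let us read the drawing as the forecaster read it. In partner A, C8 carries O9 and the difluoromethyl group. In partner B, the methylene end C2 is joined by a double bond to N4, and N4 carries a second carbon that leads on to the ester group. Comparing the two sides of the arrow, H8 moves from C8 to C2, and H9 moves from O9 to N4. So H8-C2 and H9-N4 form while H8-C8 and O9-H9 break. C8-O9 rises to a double bond, and C2-N4 drops to a single bond.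

Now the forecaster's reasoning. The forecaster reasoned that neither molecule would bring any charge ready-made. It concluded that the step would have to build positive character at C8 and negative character at N4 at the same moment. The forecaster thought this arrangement would be expensive. The difluoromethyl group should make C8 release its hydrogen reluctantly. That same group should make the hydroxyl proton more acidic, and that should help the proton's half of the move. The forecaster judged that the fluorines would destabilize the aldehyde relative to the alcohol. The two sides should then lie close in energy, and the transition state should sit near the middle. The forecaster expected O9-H9 to be well stretched at the transition state, and it expected H8-C8 to be stretched but less broken. The forecaster reasoned that the entropic cost of bringing two molecules together would come on top of the electronic barrier.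

Now for the calculation, and one convention before any energy: energies are given in free energy (low modes after Grimme, 1 atm) at ωB97X-D/def2-SVP//B3LYP-D3(BJ)/def2-SVP in the gas phase and a barrier is counted from the separated molecules, unless something else is named. The electronic climb comes out as a 16.0 kcal/mol barrier above the separated molecules, in electronic energy at B3LYP-D3(BJ)/def2-SVP in the gas phase. How is that climb divided between the two molecules? The 65.5 kcal/mol of electronic energy to distort partner A, the 8.3 kcal/mol of electronic energy to distort partner B and the electronic interaction energy of -57.8 kcal/mol between them add up to the barrier of 16.0 kcal/mol in electronic energy above the separated molecules at B3LYP-D3(BJ)/def2-SVP in the gas phase. For the height you asked about, the calculation arrives at a 32.9 kcal/mol barrier above the separated molecules, in free energy (low modes after Grimme, 1 atm) at ωB97X-D/def2-SVP//B3LYP-D3(BJ)/def2-SVP in the gas phase. The blind forecast of 39.0 kcal/mol for the barrier in free energy (low modes after Grimme, 1 atm) above the separated molecules at ωB97X-D/def2-SVP//B3LYP-D3(BJ)/def2-SVP in the gas phase was 6.1 kcal/mol too high.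

Next comes the geometry, one bond at a time. At the carbon that gives up its hydrogen, the path has an H8-C8 distance of 1.11 Å at the reactant end of the path and an H8-C8 distance of 1.25 Å at the transition state. The forecast of 1.35 Å for H8-C8 was 0.10 Å too long, which counts as a hit. At the oxygen, the path has an O9-H9 distance of 0.98 Å at the reactant end of the path and an O9-H9 distance of 1.40 Å at the transition state. The forecast of 1.18 Å for O9-H9 was 0.22 Å too short. At the two receiving atoms, the optimised saddle point has an H8-C2 distance of 1.54 Å and an H9-N4 distance of 1.13 Å.

That leaves the look of the transition state, and for it we need a measure of how far each bond has come: the charges are IAO charges and the bond orders are of Wiberg's kind, in the IAO basis, at B3LYP-D3(BJ)/def2-SVP. On the bonds that break, H8-C8 has covered 35% of the way to its product bond order at the transition state, and O9-H9 has covered 66% of the way to its product bond order. On the bonds that form, H8-C2 has covered 34% of the way to its product bond order, and H9-N4 has covered 65% of the way to its product bond order. Over all of them, the four forming and breaking bonds have made 50% of their change in bond order on average. The blind forecast that the transition state would be central holds: this is a central transition state. For steps of this kind the more reliable ωB97M-V/def2-TZVP puts the barrier about 7 kcal/mol higher than ωB97X-D/def2-SVP does.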